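I start with the ring of atoms in which the bonds change, and I read it from the reaction as drawn: `N#CC[N:6]=[N+:8]=[N-:9].COC[CH:1]=[C:7](C)C>>COC[C@@H:1]1[N:9]=[N:8][N:6](CC#N)[C:7]1(C)C`. At the saddle point the reacting atoms form a ring of five: N6, N8, N9, C1 and C7. N6 carries the cyanomethyl group. N9 is the terminal nitrogen of the chain. C7 carries two methyl groups. C1 carries one hydrogen and the methoxymethyl group. On the right of the arrow, N6-C7 is a new bond and N9-C1 is a new bond. C7-C1 drops to a single bond. N6-N8 drops to a single bond.

The step drawn here, read from left to right, is a 1,3-dipolar cycloaddition of an azide to an alkene.

Now I fix the structures. The saddle point and the minima on both sides were optimised at B3LYP-D3(BJ)/def2-SVP. Every other level I take up is a single point on those same structures. I have three questions. How high is the barrier at the geometry's own level? How far from that number does each other level stand? What reaction energy does each level give?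

I settle the convention before any energy. Here the level is B3LYP-D3(BJ)/def2-SVP in the gas phase, energies are told in electronic energy and a barrier is measured from the separated molecules, save where something else is named.

I begin at home. The calculation gives a barrier that comes to 10.7 kcal/mol above the separated molecules, in electronic energy at B3LYP-D3(BJ)/def2-SVP in the gas phase. For the overall change I note a reaction energy that comes to -33.7 kcal/mol between the separate, relaxed molecules of the two sides, in electronic energy at B3LYP-D3(BJ)/def2-SVP in the gas phase.

I change the basis set and keep the name of the functional. What does the barrier come to now? It stands at a barrier that comes to 15.5 kcal/mol above the separated molecules, in electronic energy at B3LYP-D3(BJ)/def2-TZVP//B3LYP-D3(BJ)/def2-SVP in the gas phase. The two sides are separated by a reaction energy that comes to -25.3 kcal/mol between the separate, relaxed molecules of the two sides, in electronic energy at B3LYP-D3(BJ)/def2-TZVP//B3LYP-D3(BJ)/def2-SVP in the gas phase. I write down the shift. Set against B3LYP-D3(BJ)/def2-SVP, B3LYP-D3(BJ)/def2-TZVP//B3LYP-D3(BJ)/def2-SVP raises the barrier, counted from the separated molecules, by 4.8 kcal/mol; both barriers are in electronic energy in the gas phase.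

Next I change the functional and the basis set both. This single point has a barrier that comes to 15.0 kcal/mol above the separated molecules, in electronic energy at M06-2X/6-31G(d)//B3LYP-D3(BJ)/def2-SVP in the gas phase. Its energy for the whole change is a reaction energy that comes to -41.0 kcal/mol between the separate, relaxed molecules of the two sides, in electronic energy at M06-2X/6-31G(d)//B3LYP-D3(BJ)/def2-SVP in the gas phase. Again I note the shift. Set against B3LYP-D3(BJ)/def2-SVP, M06-2X/6-31G(d)//B3LYP-D3(BJ)/def2-SVP raises the barrier, counted from the separated molecules, by 4.3 kcal/mol; both barriers are in electronic energy in the gas phase.

I keep that functional and change its basis set. The saddle point now stands at a barrier that comes to 20.5 kcal/mol above the separated molecules, in electronic energy at M06-2X/def2-TZVP//B3LYP-D3(BJ)/def2-SVP in the gas phase. The two sides come out with a reaction energy that comes to -33.1 kcal/mol between the separate, relaxed molecules of the two sides, in electronic energy at M06-2X/def2-TZVP//B3LYP-D3(BJ)/def2-SVP in the gas phase. The shift goes on my list. Set against B3LYP-D3(BJ)/def2-SVP, M06-2X/def2-TZVP//B3LYP-D3(BJ)/def2-SVP raises the barrier, counted from the separated molecules, by 9.8 kcal/mol; both barriers are in electronic energy in the gas phase.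

One functional remains. For this last single point I have a barrier that comes to 17.6 kcal/mol above the separated molecules, in electronic energy at ωB97M-V/def2-TZVP//B3LYP-D3(BJ)/def2-SVP in the gas phase. Across the arrow it gives a reaction energy that comes to -36.3 kcal/mol between the separate, relaxed molecules of the two sides, in electronic energy at ωB97M-V/def2-TZVP//B3LYP-D3(BJ)/def2-SVP in the gas phase. I close my list with its shift. Set against B3LYP-D3(BJ)/def2-SVP, ωB97M-V/def2-TZVP//B3LYP-D3(BJ)/def2-SVP raises the barrier, counted from the separated molecules, by 6.9 kcal/mol; both barriers are in electronic energy in the gas phase.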